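`COC(=O)c1ccc([C:1]2=[CH:7][CH2:3]O[CH2:4]2)cc1`

The starting ring carries a benzene ring on C1, with a methyl ester group at the para position of that benzene ring, and the ring oxygen stands between C3 and C4: `COC(=O)c1ccc([C:1]2=[CH:7][CH2:3]O[CH2:4]2)cc1>>COC(=O)c1ccc(-[c:1]2[cH:7][cH:3]o[cH:4]2)cc1.[H][H]`. The step drawn here, read from left to right, is a loss of dihydrogen from a five-membered ring (a 1,4-elimination across the ring).

The reactant is a dihydrofuran whose five ring atoms are C1, C7, C3, the oxygen and C4. C1 and C7 share the one double bond of that ring. C1 bears the benzene ring and no hydrogen, and C7 bears one hydrogen. C3 and C4 are both methylene carbons, and each is bonded to the ring oxygen. C3 is also bonded to C7, and C4 is also bonded to C1. The two reacting carbons therefore sit on either side of the oxygen, and each has one neighbour in the carbon-carbon double bond. H3 is the hydrogen that leaves C3, and H4 is the one that leaves C4. The second hydrogen on each of these carbons stays in place. No bond of the benzene ring or the ester group changes, and the two bonds to the ring oxygen stay as drawn.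

The C3-H3 bond breaks, the C4-H4 bond breaks, and H3-H4 forms as a new bond. Within the ring, C7-C1 drops to a single bond, while C3-C7 and C1-C4 each rise to a double bond. What is new on the right is a furan ring, with one hydrogen now on each of C3 and C4 and the benzene ring still on C1, beside a separate molecule of dihydrogen.

Electronic energies in the gas phase, barriers from the reactant at its lowest located minimum; both levels on geometries from B3LYP-D3(BJ)/def2-SVP. -1.2 kcal/mol: by so much this step's barrier moves from B3LYP/def2-SVP, 52.5 kcal/mol, to B3LYP-D3(BJ)/def2-SVP, 51.3 kcal/mol. In its class, 149 steps computed alike, the same change comes to -1.5 kcal/mol in the median and to between -2.1 kcal/mol and -0.9 kcal/mol in eight of ten: this step lies inside that span. In eight of ten or more of these steps the class's median, added to the barrier at B3LYP/def2-SVP, gave the barrier at B3LYP-D3(BJ)/def2-SVP to within 0.6 kcal/mol: on a next step of the class computed alike allow for that much. For this step too the sum came within the allowance: 51.0 kcal/mol, 0.3 kcal/mol from its barrier at B3LYP-D3(BJ)/def2-SVP.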